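Let us put the step on the board and take our time with it: `O=C1CC[N+:4](=[CH2:6])[N-:1]1.COC[CH:2]=[CH2:3]>>COC[C@@H:2]1[N:1]2C(=O)CC[N:4]2[CH2:6][CH2:3]1`. The forecaster thought at once of C6 as the electrophilic end of the dipole and of N1 as its nucleophilic end. The step drawn here, read from left to right, is a 1,3-dipolar cycloaddition of an azomethine imine to an alkene. Here partner A is `[CH2:6]=[N+:4]1CCC(=O)[N-:1]1`, which bears N1, N4 and C6, and partner B is `[CH2:3]=[CH:2]COC`, which bears C2 and C3.

We read the drawing before anything else. Partner A is a five-membered ring in which N1 and N4 stand side by side, with the carbonyl carbon attached to N1 and two methylene groups leading back to N4. C6 is the exocyclic methylene carbon on N4. Partner B has the methoxymethyl group on C2, and C3 is its terminal carbon. C6-C3 and N1-C2 form. C6-N4 drops to a single bond, and so does C3-C2. The product as drawn has two five-membered rings sharing two nitrogen atoms.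

Now we follow the forecaster's reasoning toward a barrier. The forecaster judged that the methoxymethyl group would donate only weakly through its saturated carbon. The forecaster reasoned that the alkene would be essentially unactivated and that the carbonyl group would stabilise the dipole. It expected a moderate frontier-orbital match. It expected a barrier typical of an unactivated alkene meeting a stabilised azomethine imine.

For the geometry, the forecaster expected C6-C3 to be the shorter of the two forming distances, since that bond would join the most polarised pair of atoms. N1-C2 should trail with the longer distance. The forecaster pictured both bonds still well over their final lengths yet clearly forming. A moderately exothermic reaction should then give a central transition state.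

Now we turn to the calculation. The path has a single stage. How far apart do the reacting atoms stand at the saddle point? The optimised structure has a C6-C3 distance of 2.20 Å at the transition state. The forecast of 2.20 Å for C6-C3 came out exactly right, which counts as a hit. The second new contact shows an N1-C2 distance of 2.29 Å. The forecast of 2.50 Å for N1-C2 came out 0.21 Å too long. At the other end of the path we arrive at a C6-C3 distance of 1.54 Å at the product end of the path and an N1-C2 distance of 1.45 Å.

One convention comes next: by bond order is meant the Wiberg bond order in the IAO basis, by charge the IAO charge, at B3LYP-D3(BJ)/def2-SVP. How far have the bonds come? The saddle point carries a C6-C3 bond order of 0.38 at the transition state and an N1-C2 bond order of 0.26. The two bonds drawn double in the reactants stand at a C6-N4 bond order of 1.38 and a C3-C2 bond order of 1.56. C6-C3 stands at 38% of its change in bond order, and N1-C2 stands at 26% of its change in bond order. On average the two forming bonds stand at 32% of their change in bond order, with a synchronicity of 0.82 at the transition state. The blind forecast that the transition state would be central does not hold: this is an early transition state.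

How do the frontier orbitals of the two partners stand? The gap from the HOMO of partner A to the LUMO of partner B at B3LYP-D3(BJ)/def2-SVP, 6.3 eV, is larger than the gap from the HOMO of partner B to the LUMO of partner A at B3LYP-D3(BJ)/def2-SVP, 5.3 eV. And how is charge shared between the partners on the way up? The calculation has a net charge of -0.01 e on partner A at the transition state and a net charge of 0.01 e on partner B at the transition state.

We come to the energies last. For these, unless the sentence names something else, read every energy as electronic energy at ωB97M-V/def2-TZVP on geometries from B3LYP-D3(BJ)/def2-SVP in the gas phase and every barrier as measured from the separated molecules. The path computed for this step runs through the exo saddle point. Over the whole step we write down a -48.9 kcal/mol reaction energy in electronic energy between the separate, relaxed molecules of the two sides at ωB97M-V/def2-TZVP//B3LYP-D3(BJ)/def2-SVP in the gas phase. What does it take to reach the saddle point? Splitting the climb into its parts, the 12.3 kcal/mol of electronic energy to distort partner A, the 8.6 kcal/mol of electronic energy to distort partner B and the electronic interaction energy of -17.5 kcal/mol between them add up to the barrier of 3.4 kcal/mol in electronic energy above the separated molecules at B3LYP-D3(BJ)/def2-SVP in the gas phase. We close on the height of the climb itself, with a barrier that comes to 8.1 kcal/mol in electronic energy above the separated molecules at ωB97M-V/def2-TZVP//B3LYP-D3(BJ)/def2-SVP in the gas phase. The blind forecast of 17.0 kcal/mol for the barrier in electronic energy above the separated molecules at ωB97M-V/def2-TZVP//B3LYP-D3(BJ)/def2-SVP in the gas phase came out 8.9 kcal/mol too high.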